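A: The problem as it is set. Given is the rearrangement `C[NH:4][C:3](C)(C)[C:2](=O)[O:8]O>>C[NH:4][C:2](=O)[C:3](C)(C)[O:8]O`, one molecule on each side. Energies are given in electronic energy at B3LYP-D3/TZVP in the gas phase, unless something else is named, and a barrier is counted from the reactant as the data set optimised it on its own. The RGD1 data set reports no path followed from this saddle point at a DFT level; it assigned the saddle point to this reaction with a trained classifier; the energies, at B3LYP-D3/TZVP, are the set's own, and the bond orders and charges are ours, at B3LYP-D3(BJ)/def2-SVP on the set's geometries. How high is the barrier, and where between reactant and product does the transition state stand?

B: Read the structures to me before any number.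

A: In the reactant `C[NH:4][C:3](C)(C)[C:2](=O)[O:8]O` the methylamino nitrogen N4 sits on C3, the carbon with two methyl groups, and the peroxy oxygen O8 sits on the carbonyl carbon C2. In the product `C[NH:4][C:2](=O)[C:3](C)(C)[O:8]O` the two groups have changed places. C2-N4 forms and C3-O8 forms. C2-O8 breaks and C3-N4 breaks. The bond between C2 and C3 is drawn on both sides, so the four reacting atoms make a ring of four.

B: What would somebody expect who had the drawings alone?

A: A forecaster reasoned that weakening two strong bonds to carbon at once in a ring of four should be costly. It thought that the nitrogen lone pair could lean on the carbonyl group as N4 approaches C2, and that O8 should leave a carbonyl carbon readily. The forecaster judged the C3 side to be the harder one, with only the two methyl groups expected to support developing positive character. The forecaster concluded that the barrier should be high but reduced by the help of the carbonyl group.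

B: And the geometry at C3?

A: The forecaster assumed that the product should be much the more stable side, so that the C3 bonds should stand early. It expected a stretched C3-N4 and a somewhat longer C3-O8.

B: Then the barrier.

A: The calculation gives a barrier of 67.1 kcal/mol in electronic energy at B3LYP-D3/TZVP in the gas phase (above the reactant as the data set optimised it on its own). On that height: the blind forecast of 45.0 kcal/mol for the barrier in electronic energy at B3LYP-D3/TZVP in the gas phase (above the reactant as the data set optimised it on its own) lies 22.1 kcal/mol under the calculated value.

B: What about the energy between the two sides?

A: The calculation gives a reaction energy in electronic energy at B3LYP-D3/TZVP in the gas phase (between the molecules of the two sides, each as the data set optimised it on its own) that comes to -8.1 kcal/mol. For the back reaction it gives a 75.2 kcal/mol reverse barrier in electronic energy at B3LYP-D3/TZVP in the gas phase (above the product as the data set optimised it on its own).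

B: Now the ring. How long are the four bonds?

A: The saddle point shows C2-N4 at 1.46 Å and C3-O8 at 2.29 Å and C2-O8 at 1.55 Å and C3-N4 at 2.33 Å at the transition state. On the forming bond at C3: the forecast of 2.05 Å for C3-O8 is 0.24 Å shorter than the calculated value. On the breaking bond at C3: the forecast of 1.95 Å for C3-N4 is 0.38 Å shorter than the calculated value.

B: Lengths of different bond types are awkward to set side by side. How far has each bond changed?

A: A word on the measure: bond orders are Wiberg bond orders in the IAO basis and charges are IAO charges, at B3LYP-D3(BJ)/def2-SVP on the data set's geometries. At the carbonyl carbon, C2-N4 has made 72% of its change in bond order at the transition state, and C2-O8 has made 38% of its change in bond order. At the carbon with the methyl groups, C3-N4 has made 77% of its change in bond order, and C3-O8 has made 16% of its change in bond order.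

B: So what holds C3 in that picture?

A: For its two changing bonds the calculation gives a bond order of 0.23 for C3-N4 and a bond order of 0.16 for C3-O8. On the two oxygen bonds: at the transition state, C3-O8 is less advanced than C2-O8. The charges there are 0.24 e on C3 at the transition state and 0.48 e on C2.

B: And the position overall?

A: Over the whole ring, the four forming and breaking bonds have made 51% of their change in bond order on average, and the saddle point is central.

In short: a barrier of 67.1 kcal/mol in electronic energy at B3LYP-D3/TZVP in the gas phase (above the reactant as the data set optimised it on its own); a central transition state.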